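What happens in this step, and what does its barrier come to in two kinds of calculation?

Start with the groups at the reacting atoms in `C/[N:8]=[CH:2]/[C:3](C1CCC1)=[CH:1]\[O:5][C:6](C)=O>>C[N:8](/[CH:2]=[C:3](/C1CCC1)[CH:1]=[O:5])[C:6](C)=O`: an acetyl group sits on O5 through its carbonyl carbon C6, and a methyl group sits on N8.

As drawn, from left to right, this step is a 1,5-shift of an acyl group from oxygen to nitrogen.

N8 is double-bonded to C2, which bears one hydrogen and is joined to C3. C3 bears the cyclobutyl group and is double-bonded to C1, and C1 bears one hydrogen and O5. N8 and O5 stand at the two ends of one chain of atoms, N8, C2, C3, C1, O5, with C6 on the oxygen end. The bond N8-C6 forms and O5-C6 breaks. Along the chain, C2-C3 rises to a double bond, C1-O5 rises to a double bond, N8-C2 drops to a single bond and C3-C1 drops to a single bond. The product has an amide nitrogen: N8 now bears the acetyl group, the methyl group and C2, with a single bond to each, and C1 is now an aldehyde carbon, with O5 as its carbonyl oxygen.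

Gas phase, electronic energies, barriers from the reactant at its lowest located minimum; the geometries come from B3LYP-D3(BJ)/def2-SVP.

The barrier of this step: 17.5 kcal/mol at M06-2X/def2-TZVP; 16.6 kcal/mol at ωB97M-V/def2-TZVP; the move, -0.9 kcal/mol.

In its class, 146 steps computed alike, the same change comes to -0.9 kcal/mol in the median and to between -1.8 kcal/mol and -0.5 kcal/mol in eight of ten: this step lies inside that span.

What carries over to a next step computed alike is the barrier at M06-2X/def2-TZVP plus the class's median, with an allowance of 0.9 kcal/mol, as an estimate of the barrier at ωB97M-V/def2-TZVP: in the class itself that held for eight of ten or more of the steps.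

This step's own barriers, 17.5 kcal/mol at M06-2X/def2-TZVP and 16.6 kcal/mol at ωB97M-V/def2-TZVP, differ by 0.9 kcal/mol; adding the median gives 16.6 kcal/mol and leaves 0.0 kcal/mol: within the allowance.

This step is not among the 146 steps counted.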